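The reactant side as drawn is an open chain: a carbamic acid group whose nitrogen is attached to one carbon of a carbon-carbon double bond, each alkene carbon carrying an amino group. The whole change is `N/[CH:3]=[C:4](/N)N[C:6](O)=[O:1]>>N[C@H:3]1[O:1][C@@:6]2(O)N[C@:4]21N`. On the product side an oxetane ring and an aziridine ring share one edge. Two bonds form, C6-C4 and C3-O1; none breaks.

In e, and in the order reactant end of the path, transition state, product end, the labelled atoms bear these IAO charges, at B3LYP-D3(BJ)/def2-SVP: C4 0.08, 0.09, 0.12; C3 -0.04, 0.17, 0.18; O1 -0.52, -0.66, -0.48; C6 0.57, 0.52, 0.48.

O1 is the carbonyl oxygen of the carbamic acid group in the reactant and the ring oxygen of the oxetane in the product; at the transition state O1 is more negative than at the reactant end of the path, by 0.14 e, and than at the product end, by 0.18 e. C3 is the alkene carbon that bears a hydrogen and an amino group, the outer end of the chain, and the largest shift toward positive charge among the labelled atoms on the way to the transition state is C3's: 0.21 e. Signs left aside, there is more charge on the labelled atoms at the transition state than at the reactant end of the path or at the product end.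

Again reactant end, transition state, product end of the path: the Wiberg orders (IAO basis, at B3LYP-D3(BJ)/def2-SVP) of the bonds that change: C6-C4 0.01, 0.81, 0.91; C3-O1 0.01, 0.24, 0.81; C4-C3 1.68, 0.98, 0.94; C6-O1 1.61, 1.23, 0.95.

C6-C4 joins the carbonyl carbon to the alkene carbon that already holds the carbamate nitrogen, closing the ring of three atoms, while C3-O1 closes the ring of four atoms; among the bonds that form or break the one furthest along at the transition state is C6-C4, which forms, at 89% of its change in bond order; the one least far along is C3-O1, which forms, at 28%. Added up over the changing bonds that end at one atom, the Wiberg orders at the reactant end of the path, at the transition state and at the product end come to: O1 (C3-O1 and C6-O1): 1.62, 1.47, 1.76, lowest at the transition state; C3 (C3-O1 and C4-C3): 1.69, 1.22, 1.75, lowest at the transition state. Lowest at the transition state, by 0.10 or more against both ends, in 95, neither lowest nor highest by that much in 5, highest in 0: that is how the sum of the orders of an atom's changing bonds stands in every 100 labelled atoms, in the steps computed for this set as this one was, that have two or more such bonds and are more negative at the transition state than at either end of the path; O1 is among the 95 with the lowest sum at the transition state.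

For this closure, in which the reacting atoms C3, C4, C6 and O1 form a ring of four atoms at the transition state, the calculation gives a 71.6 kcal/mol barrier in electronic energy above the minimum at the reactant end of the path at ωB97M-V/def2-TZVP//B3LYP-D3(BJ)/def2-SVP in the gas phase.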